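Question: in the step `COC[C:5](=[CH2:9])[N-:1][N+:2]#[C:7]c1ccccc1>>COC[C:5]1=[N:1][N:2]=[C:7](c2ccccc2)[CH2:9]1`, which bonds have to be made and broken between the labelled atoms, and how high is its barrier?

The step drawn here, read from left to right, is a 1,5-electrocyclisation of an N-vinyl nitrile imine.

C7-C9 is the one bond to be made, and the drawn structures show none broken outright. Three further bonds change their drawn order. N1-C5 rises to a double bond. C5-C9 drops to a single bond. C7-N2 drops from a triple to a double bond.

The reactant holds these atoms in an open chain of five, running C9, C5, N1, N2, C7. C9 is a terminal methylene carbon with two hydrogens, joined by a double bond to C5. C5 carries the methoxymethyl group and is bonded to N1. N1 bears the formal negative charge and has no hydrogen. N2 bears the formal positive charge, with a single bond to N1 and a triple bond to C7. C7 carries the phenyl ring as its one substituent. The molecule as a whole is neutral, and C9 and C7, the two ends of the chain, are the atoms that have to meet.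

In the product, C7-C9 closes a five-membered ring of C5, N1, N2, C7 and C9. The ring holds two carbon-nitrogen double bonds, N1-C5 and C7-N2, and both nitrogens are formally uncharged. C9 is now the saturated ring member with its two hydrogens, C5 keeps the methoxymethyl group, and C7 keeps the phenyl ring.

Electronic energies in the gas phase, barriers from the reactant at its lowest located minimum; both levels on geometries from B3LYP-D3(BJ)/def2-SVP.

Between M06-2X/def2-TZVP and ωB97M-V/def2-TZVP this step's barrier moves by -4.6 kcal/mol: from 18.0 kcal/mol to 13.4 kcal/mol.

That move has a median of -4.1 kcal/mol in its class (100 steps computed alike) and runs from -5.1 kcal/mol to -3.7 kcal/mol in eight of ten: this step lies inside that span.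

In eight of ten or more of these steps the class's median, added to the barrier at M06-2X/def2-TZVP, gave the barrier at ωB97M-V/def2-TZVP to within 1.0 kcal/mol: on a next step of the class computed alike allow for that much.

On this step itself 18.0 kcal/mol with the median added gives 13.9 kcal/mol, 0.5 kcal/mol from the 13.4 kcal/mol at ωB97M-V/def2-TZVP: within that allowance; without the median added the miss is 4.6 kcal/mol; this step is itself among the 100 steps counted.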